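The reactant `CCC[C@H:9]([CH3:6])[S@:5](C)=[O:1]` is a sulfoxide: S5 carries the oxygen O1, a methyl group and the secondary carbon C9. C9 in turn bears one hydrogen, a propyl chain and C6, a methyl carbon whose three hydrogens include the named H6. Two carbons next to C9 thus bear hydrogen, C6 and the methylene of the propyl chain, and a stereocentre is drawn at both C9 and S5.

The reaction as drawn is `CCC[C@H:9]([CH3:6])[S@:5](C)=[O:1]>>CCC[CH:9]=[CH2:6].C[S:5][OH:1]`. One molecule gives two. On the right stand `[CH2:6]=[CH:9]CCC`, with a terminal double bond between C9 and C6, and `C[S:5][OH:1]`, in which S5 keeps its methyl group and O1 carries the former H6. The hydrogen comes from C6, so the propyl chain stays intact and the double bond lies at the end of the carbon chain.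

Setting the two sides against each other gives the list of changes. H6-C6 breaks and H6-O1 forms. C9-S5 breaks. C6-C9 rises to a double bond. The sulfur-oxygen bond is drawn double on the left and single on the right. In the reactant, O1, S5, C9 and C6 form an unbroken chain with H6 attached at its C6 end, so the oxygen that receives the hydrogen and the carbon that gives it up belong to the same molecule, and the left side of the arrow holds no second reagent. The methyl group on sulfur and the propyl chain carry no labelled atom, and no bond within them changes. Neither product as drawn carries a stereocentre.

What the drawings leave open is the height of the saddle point between these two ends.

Each number in a solvent rests on single points at the gas-phase geometries, in electronic energy at B3LYP-D3(BJ)/def2-SVP, and is set against the gas phase; the barrier is counted from the minimum at the reactant end of the path; up to 0.5 kcal/mol counts as about the same. The calculation finds a barrier of 23.2 kcal/mol in the gas phase. With the conductor-like model, acetonitrile raises the barrier by 2.7 kcal/mol; toluene raises it by 1.4 kcal/mol. With SMD, acetonitrile raises the barrier by 1.7 kcal/mol; toluene raises it by 0.5 kcal/mol: the second counts as about the same as in the gas phase. Between the conductor-like model and SMD the barrier differs most for acetonitrile: by 1.0 kcal/mol, SMD's being the lower. Charges are IAO charges. The named atoms are the oxygen O1, the sulfur S5, the carbons C9 and C6, and the hydrogen H6 on C6; at them H6-O1 forms, H6-C6 and C9-S5 break, and C6-C9 rises to a double bond. Signs aside, the named atoms bear 0.62 e less charge at the transition state than at the reactant end of the path. Of every 100 steps computed alike whose named atoms bear over 0.10 e less charge, signs aside, at the transition state, acetonitrile in the conductor-like model lowers the barrier in 31, leaves it about the same in 36 and raises it in 33: this step is one of the 33 with the higher barrier; in SMD acetonitrile raises this step's barrier. With the geometries unchanged, a better level, ωB97M-V/def2-TZVP, gives this step a gas-phase barrier of 35.3 kcal/mol.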